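`CC(C)[C:5](C)=[C:8]=O.[CH2:1]=[O:7]`

C5 of the ketene `C[C:5](=[C:8]=O)C(C)C` carries a methyl group and an isopropyl group, and it is doubly bonded to C8, the central carbon of the cumulated carbonyl. Formaldehyde, `[CH2:1]=[O:7]`, brings C1 with two hydrogens, doubly bonded to O7. C5-C1 and C8-O7 are the new bonds. The product `CC(C)[C@]1(C)COC1=O` is a four-membered lactone with a quaternary ring carbon.

How hard should the ring closure be? The forecaster reasoned that closing this ring would demand distortion of both partners. It thought the methyl and isopropyl groups would push electron density into the ketene and slightly deactivate C8 toward the oxygen of formaldehyde. It expected those same groups to hinder the bond from C5 to C1. Formaldehyde should pull the other way as a small and reactive carbonyl partner.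

And what should the whole step release? The forecaster argued that trading two pi bonds for two sigma bonds should be strongly favourable. It reasoned that the four-membered ring would take back some of that gain. Dialkyl substitution should also stabilize the ketene and trim the gain further. It expected a step clearly downhill.

How high is the barrier, then? What follows is electronic energy at ωB97M-V/def2-TZVP on geometries from B3LYP-D3(BJ)/def2-SVP in the gas phase wherever nothing else is named, with each barrier counted from the separated molecules. The calculation arrives at a 23.9 kcal/mol barrier in electronic energy above the separated molecules at ωB97M-V/def2-TZVP//B3LYP-D3(BJ)/def2-SVP in the gas phase. The blind forecast of 31.0 kcal/mol for the barrier in electronic energy above the separated molecules at ωB97M-V/def2-TZVP//B3LYP-D3(BJ)/def2-SVP in the gas phase came out 7.1 kcal/mol too high.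

For the step as a whole, the calculation has a reaction energy in electronic energy between the separate, relaxed molecules of the two sides at ωB97M-V/def2-TZVP//B3LYP-D3(BJ)/def2-SVP in the gas phase that comes to -40.3 kcal/mol. The blind forecast of -28.0 kcal/mol for the reaction energy in electronic energy between the separate, relaxed molecules of the two sides at ωB97M-V/def2-TZVP//B3LYP-D3(BJ)/def2-SVP in the gas phase came out 12.3 kcal/mol too high.

What do other levels make of the same structures? With the saddle point and the minima on both sides kept as optimised at B3LYP-D3(BJ)/def2-SVP, the barrier in electronic energy above the separated molecules in the gas phase comes to 20.8 kcal/mol at B3LYP-D3(BJ)/def2-SVP, 18.7 kcal/mol at PBE0-D3(BJ)/def2-SVP, 26.0 kcal/mol at ωB97X-D/6-311+G(d,p) and 23.9 kcal/mol at ωB97M-V/def2-TZVP. Set against the geometries' own level, in electronic energy in the gas phase, the change from B3LYP-D3(BJ)/def2-SVP to PBE0-D3(BJ)/def2-SVP//B3LYP-D3(BJ)/def2-SVP lowers the barrier, counted from the separated molecules, by 2.1 kcal/mol. In the same comparison, in electronic energy in the gas phase, the change from B3LYP-D3(BJ)/def2-SVP to ωB97X-D/6-311+G(d,p)//B3LYP-D3(BJ)/def2-SVP raises the barrier, counted from the separated molecules, by 5.1 kcal/mol.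

What does a surrounding medium do to the barrier? Going from the gas phase to a conductor-like polarizable continuum model of acetonitrile at B3LYP-D3(BJ)/def2-SVP, in electronic energy, moves the barrier, counted from the separated molecules, by 0.2 kcal/mol, which counts as about the same. Next, going from the gas phase to the SMD (solvation model based on density) continuum model of acetonitrile at B3LYP-D3(BJ)/def2-SVP, in electronic energy, moves the barrier, counted from the separated molecules, by 0.2 kcal/mol, which counts as about the same. Then, going from the gas phase to a conductor-like polarizable continuum model of toluene at B3LYP-D3(BJ)/def2-SVP, in electronic energy, moves the barrier, counted from the separated molecules, by 0.2 kcal/mol, which counts as about the same. Last, going from the gas phase to the SMD (solvation model based on density) continuum model of toluene at B3LYP-D3(BJ)/def2-SVP, in electronic energy, moves the barrier, counted from the separated molecules, by 0.1 kcal/mol, which counts as about the same.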